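What has to happen to the bonds around the acetyl group in `CC/[N:5]=[C:7](\C)[N:1](C1CC1)[C:2](C)=O>>CC[N:5](/[C:7](C)=[N:1]/C1CC1)[C:2](C)=O`?

C2-N5 has to form and C2-N1 has to break. The step drawn here, read from left to right, is a 1,3-shift of an acyl group between the two nitrogens of an amidine. Start with the left-hand molecule and take its atoms one at a time. N1 carries three single bonds: one to C7, one to the acetyl carbon C2 and one to a cyclopropyl group, a three-membered carbon ring. C7 is the carbon between the two nitrogens: it bears a methyl group, and it is joined to N5 by the double bond of the drawing. N5 bears an ethyl group and nothing else beyond C7. C2 is a carbonyl carbon with a methyl group and a doubly bonded oxygen. In the right-hand molecule C2 has passed from N1 to N5. C7-N5 drops to a single bond. N1-C7 rises to a double bond. N5 now carries three single bonds, to the ethyl group, to C2 and to C7, and N1 has the cyclopropyl group as its one substituent beyond C7. The two molecules are isomers, and neither carries a formal charge.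

The geometries are those optimised in the gas phase, and a solvent model enters by single-point energies on them; one level serves throughout, B3LYP-D3(BJ)/def2-SVP, and the energies are electronic; barriers are heights above the reactant at its lowest located minimum. In the gas phase this step's barrier is 29.9 kcal/mol; in a conductor-like polarizable continuum model of acetonitrile it is 27.4 kcal/mol; the shift with the change of medium is -2.5 kcal/mol. With 86 steps of this class counted, this change of medium moves the barrier by -2.1 kcal/mol in the median; -3.8 kcal/mol to -0.8 kcal/mol covers eight of ten steps; this step is one of the counted; it lies within that span. With a further step of the class in view, the class's rule gives that step's barrier in the conductor-like model of acetonitrile as the one in the gas phase less 2.1 kcal/mol; the margin that goes with the estimate is 1.7 kcal/mol, the farthest that the span runs from its median; the margin is as wide as the shift scatters in the class and says nothing of a model's accuracy; with 1.7 kcal/mol of margin on 2.1 kcal/mol, eight cases of ten share the sign of the shift, while its size runs from -3.8 kcal/mol to -0.8 kcal/mol. On the present step 29.9 kcal/mol less 2.1 kcal/mol comes out at 27.8 kcal/mol, while the conductor-like model of acetonitrile gives 27.4 kcal/mol; the gap, 0.4 kcal/mol, lies inside the margin; with nothing taken off the gap would be 2.5 kcal/mol.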